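Bonds to make and break in `N/[CH:3]=[CH:5]/[C:8](=[O:4])[O:7]O>>N[CH:3]([O:7]O)[CH:5]=[C:8]=[O:4]`: C3-O7 forms, C8-O7 breaks. A carbon-oxygen bond forms, a carbon-oxygen bond breaks, a carbon-carbon single bond becomes a double bond and a carbon-carbon double bond becomes a single bond: this step and the other members of its class, steps that start from one molecule, taken from two public data sets and computed anew, share this pattern of bonds. The class takes in which changing bonds share an atom and leaves out all else in a structure; in size the members go up to 10 non-hydrogen atoms.

The reactant is an open-chain peroxy acid with an amino group at one end of its carbon-carbon double bond. C3 carries that amino group, one hydrogen and the double bond to C5. C5 carries one hydrogen and the link to C8, and the amino group and the C8 acid group stand trans across the double bond as drawn. C8 is the carbonyl carbon, double-bonded to O4 and single-bonded to O7. O7 is the inner oxygen of the peroxy unit and bears the hydroxyl group. C5-C3 drops to a single bond and C8-C5 rises to a double bond. At the saddle point C3, C5, C8 and O7 make up a ring of four atoms, and O4 lies outside it. The product is a ketene: C8 now bears just C5 and O4, in a cumulated chain with C5, which keeps its hydrogen. C3 is now a saturated carbon bearing the amino group, one hydrogen, C5 and the hydroperoxy group through O7.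

Counted from the minimum at the reactant end of the path: electronic energies, gas phase, geometries from B3LYP-D3(BJ)/def2-SVP throughout. Between M06-2X/def2-TZVP and ωB97M-V/def2-TZVP this step's barrier moves by -3.0 kcal/mol: from 50.3 kcal/mol to 47.3 kcal/mol. Among the 302 steps of its class computed alike the median move is -3.6 kcal/mol; between -4.7 kcal/mol and -2.9 kcal/mol lie eight of ten: this step lies inside that span. What carries over to a next step computed alike is the barrier at M06-2X/def2-TZVP plus the class's median, with an allowance of 1.1 kcal/mol, as an estimate of the barrier at ωB97M-V/def2-TZVP: the sum lay that near in eight of ten or more of the steps counted. If nothing is added, this step's barrier at M06-2X/def2-TZVP is 3.0 kcal/mol off the one at ωB97M-V/def2-TZVP; with the median added the sum reads 46.7 kcal/mol and misses by 0.6 kcal/mol: within the allowance. The 302 steps counted include this step.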